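How high must these two molecules climb to become one ring?

I start from the drawing: `C[C:1](C)=[S+:2][O-:4].O=C/[CH:5]=[CH:6]/c1ccco1>>C[C:1]1(C)[S:2][O:4][C@@H:6](c2ccco2)[C@@H:5]1C=O`.

As drawn, from left to right, this step is a 1,3-dipolar cycloaddition of a sulfine (a thiocarbonyl oxide) to an alkene.

Partner A is `C[C:1](C)=[S+:2][O-:4]`, which bears C1, S2 and O4, and partner B is `O=C/[CH:5]=[CH:6]/c1ccco1`, which bears C5 and C6.

I read partner A atom by atom. C1 carries two methyl groups and a double bond to S2. S2 is bonded to O4. S2 has a formal positive charge and O4 a formal negative one. Now partner B. C5 and C6 are joined by a double bond. C5 carries the aldehyde group, and C6 carries the furan ring.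

Now the right side. Two bonds form: C1-C5 and O4-C6. The product ring has five atoms: C1, S2, O4, C6 and C5. C1-S2 drops to a single bond. C5-C6 drops to a single bond too.

That leaves me with open questions. Does the ring close in one event? How far has each new bond come at the saddle point? Which partner gives electrons? Which partner pays for the bending?

I take the path itself. The path has a single stage. The transition state is exo, with the aldehyde's carbonyl group s-trans to the C5-C6 double bond, and its reacting atoms form a ring of five atoms. The optimised structure has 2.19 Å for C1-C5 and 2.12 Å for O4-C6 at the transition state. The finished ring has C1-C5 at 1.56 Å at the product end of the path and O4-C6 at 1.45 Å.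

Next I want bond orders. Charges are IAO charges and bond orders are Wiberg bond orders in the IAO basis, at B3LYP-D3(BJ)/def2-SVP. For the new bonds, the bond order of O4-C6 at the transition state, 0.33, is smaller than that of C1-C5, 0.40. C1-C5 has made 42% of its change in bond order at the transition state, and O4-C6 has made 36% of its change in bond order. On average the two forming bonds stand at 39% of their change in bond order, with a synchronicity of 0.92 at the transition state. The three bonds already present show C1-S2 with a bond order of 1.23 at the transition state, C5-C6 with a bond order of 1.32 and S2-O4 with a bond order of 1.11. The saddle point is early.

I turn to energies. What follows is electronic energy at ωB97M-V/def2-TZVP on geometries from B3LYP-D3(BJ)/def2-SVP in the gas phase wherever nothing else is named, with each barrier counted from the complex of the two partners.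

Who gives electrons? I look at the frontier orbitals. The gap from the HOMO of partner B to the LUMO of partner A at B3LYP-D3(BJ)/def2-SVP, 4.7 eV, is larger than the gap from the HOMO of partner A to the LUMO of partner B at B3LYP-D3(BJ)/def2-SVP, 4.1 eV. At the saddle point I find a net charge of -0.01 e on partner A at the transition state and a net charge of 0.01 e on partner B at the transition state.

Who pays for the bending? The electronic distortion energy of partner A at B3LYP-D3(BJ)/def2-SVP in the gas phase, 21.9 kcal/mol, is larger than that of partner B, 11.2 kcal/mol. Against that cost stands an electronic interaction energy of -23.0 kcal/mol between the two distorted partners at the transition state at B3LYP-D3(BJ)/def2-SVP in the gas phase. The 21.9 kcal/mol of electronic energy to distort partner A, the 11.2 kcal/mol of electronic energy to distort partner B and the electronic interaction energy of -23.0 kcal/mol between them add up to the barrier of 10.1 kcal/mol in electronic energy above the separated molecules at B3LYP-D3(BJ)/def2-SVP in the gas phase.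

Back to my opening question. The climb comes out as a barrier of 27.9 kcal/mol in electronic energy above the complex of the two partners at ωB97M-V/def2-TZVP//B3LYP-D3(BJ)/def2-SVP in the gas phase. The step ends with a reaction energy in electronic energy between the minima at the two ends of the path at ωB97M-V/def2-TZVP//B3LYP-D3(BJ)/def2-SVP in the gas phase that comes to -15.2 kcal/mol.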